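`C/[C:8](O)=[N:7]\[NH:9][CH2:6][CH2:4]O`

Student: How high is the barrier when the hydroxymethyl carbon C4 moves from C6 over to C8 in `C/[C:8](O)=[N:7]\[NH:9][CH2:6][CH2:4]O`, and what does the transition state look like?

Tutor: Let me begin with what a forecaster thought who saw only the two structures. The forecaster pictured the step as a carbon migration along a chain that would stay intact. It reasoned that C4 would have to hang between both ends of the chain at the saddle point. The forecaster argued that nothing would assist such a shift, since C8 was thought to offer no empty orbital to the arriving group. It reasoned likewise that nothing would pull electrons away from C6. The forecaster judged an alkyl group a poor migrating group and thought that the hydroxyl group on C4 would give no help. From all this the barrier was expected to be very large. The forecaster then thought about the product, in which C6 is drawn as a carbanion next to a positively charged N9. It reasoned that such a pair of charges would lie very high in energy above the neutral reactant in the gas phase. A step so strongly uphill should, to the forecaster, have a transition state that would resemble the product, that is, a late one. In a late transition state the bond under cleavage should be stretched a long way, and the new bond was expected to be the shorter of the two yet still beyond a normal single bond.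

Now to the structures themselves and then the calculation. With labels the reaction is `C/[C:8](O)=[N:7]\[NH:9][CH2:6][CH2:4]O>>C[C@@:8](O)(/[N:7]=[NH+:9]\[CH2-:6])[CH2:4]O`. As drawn, C4-C8 forms and C4-C6 breaks. C8 goes from an iminol carbon with a methyl and a hydroxyl group to a saturated carbon with four substituents. The atoms C4, C6, N9, N7 and C8 are the ones that react, and at the saddle point they form a ring of five atoms. On the course of the path, the path runs in one stage.

Take the new bond to begin with. The optimised saddle point has C4-C8 measuring 2.20 Å at the transition state, and the same bond ends as C4-C8 measuring 1.55 Å at the product end of the path. On that distance, the blind forecast of 2.05 Å for C4-C8 at the transition state is 0.15 Å shorter than the calculated value and counts as a hit.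

The bond that is given up starts as C4-C6 measuring 1.54 Å at the reactant end of the path. At the top of the path the geometry shows C4-C6 measuring 2.39 Å at the transition state. The forecast of 2.25 Å for C4-C6 is 0.14 Å shorter than the calculated value and counts as a hit.

Lengths alone do not tell how much bonding is left, and for that we turn to bond orders. A word on the terms: by bond order is meant the Wiberg bond order in the IAO basis, by charge the IAO charge, at B3LYP-D3(BJ)/def2-SVP. The analysis yields C4-C8 with a bond order of 0.42 at the transition state and C4-C6 with a bond order of 0.36. The chain takes part as well, with C6-N9 with a bond order of 1.35, C8-N7 with a bond order of 1.35 and N9-N7 with a bond order of 1.19. Expressed as progress, C4-C8 has covered 45% of the way to its product bond order, and C4-C6 has covered 64% of the way to its product bond order. For the pair, the two forming and breaking bonds have made 54% of their change in bond order on average. The same analysis assigns a synchronicity of 0.82 at the transition state. As to where the saddle point stands along the path, the blind forecast that the transition state would be late does not hold: this is a central transition state.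

That leaves the energies, which were your main question. The convention comes once: energies are given in electronic energy at ωB97M-V/def2-TZVP//B3LYP-D3(BJ)/def2-SVP in the gas phase, unless something else is named, and a barrier is counted from the minimum at the reactant end of the path. Between the two ends the calculation finds a 33.5 kcal/mol reaction energy in electronic energy between the minima at the two ends of the path at ωB97M-V/def2-TZVP//B3LYP-D3(BJ)/def2-SVP in the gas phase. For the climb itself there are three methods on one set of geometries. The method that supplied the geometries yields a barrier of 72.2 kcal/mol in electronic energy above the minimum at the reactant end of the path at B3LYP-D3(BJ)/def2-SVP in the gas phase. A second functional has a barrier of 77.4 kcal/mol in electronic energy above the minimum at the reactant end of the path at M06-2X/def2-TZVP//B3LYP-D3(BJ)/def2-SVP in the gas phase. The third result is a barrier of 78.5 kcal/mol in electronic energy above the minimum at the reactant end of the path at ωB97M-V/def2-TZVP//B3LYP-D3(BJ)/def2-SVP in the gas phase. Set against this number, the blind forecast of 70.0 kcal/mol for the barrier in electronic energy above the minimum at the reactant end of the path at ωB97M-V/def2-TZVP//B3LYP-D3(BJ)/def2-SVP in the gas phase lies 8.5 kcal/mol under the calculated value.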